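The bonds to be made and broken are fixed by the drawing `C[N+:8](=[CH2:5])[CH-:7]/[C:2](C)=[C:3](/CC#N)[CH3:6]>>C[N:8]([CH3:5])/[CH:7]=[C:2](/C)[C:3](CC#N)=[CH2:6]`: H6-C6 breaks and H6-C5 forms. As drawn, from left to right, this step is a [1,6] shift of hydrogen from a methyl group, cis to the dipole on the far carbon of the vinyl group, to the methylene end of a vinyl azomethine ylide, giving an N-methyl-1-aminodiene. Reading the two sides, H6 leaves the methyl carbon C6 on C3 and arrives at the methylene carbon C5 on N8. The carbon framework answers this transfer: C6-C3 rises to a double bond and C2-C7 rises to a double bond, while C3-C2 drops to a single bond and N8-C5 drops to a single bond. The formal charges on N8 and C7 in the reactant are absent from the product. N8 keeps its methyl group, C2 keeps its own, and the carbon that bears the cyano group stays attached to C3 on both sides of the drawing.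

The saddle point between these two structures and the minima on both sides were optimised at B3LYP-D3(BJ)/def2-SVP, and each other level in this discussion is a single point on those geometries. How high does the saddle point stand above the reactant? How much energy separates the reactant from the product? And how far do these two numbers differ from level to level?

Unless the sentence names something else, read every energy as electronic energy at B3LYP-D3(BJ)/def2-SVP in the gas phase and every barrier as measured from the reactant at its lowest located minimum. For the passage of H6 from C6 to C5, the calculation gives a 3.0 kcal/mol barrier above the reactant at its lowest located minimum, in electronic energy at B3LYP-D3(BJ)/def2-SVP in the gas phase. Between the two ends of the step lies a -22.5 kcal/mol reaction energy between the reactant and the product, each at its lowest located minimum, in electronic energy at B3LYP-D3(BJ)/def2-SVP in the gas phase.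

Single points on the same structures come next, taken name by name and, within a name, one basis set after another. The opening single point yields a 3.8 kcal/mol barrier above the reactant at its lowest located minimum, in electronic energy at B3LYP/6-31G(d)//B3LYP-D3(BJ)/def2-SVP in the gas phase. Its counterpart for the two ends of the step is a -23.4 kcal/mol reaction energy between the reactant and the product, each at its lowest located minimum, in electronic energy at B3LYP/6-31G(d)//B3LYP-D3(BJ)/def2-SVP in the gas phase. With B3LYP-D3(BJ)/def2-SVP as the reference, B3LYP/6-31G(d)//B3LYP-D3(BJ)/def2-SVP moves the barrier, counted from the reactant at its lowest located minimum, by no more than 0.8 kcal/mol, in electronic energy in the gas phase: the two values count as about the same.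

The next single point returns a 5.1 kcal/mol barrier above the reactant at its lowest located minimum, in electronic energy at B3LYP-D3(BJ)/def2-TZVP//B3LYP-D3(BJ)/def2-SVP in the gas phase. For the two ends of the step it has a -21.7 kcal/mol reaction energy between the reactant and the product, each at its lowest located minimum, in electronic energy at B3LYP-D3(BJ)/def2-TZVP//B3LYP-D3(BJ)/def2-SVP in the gas phase. With B3LYP-D3(BJ)/def2-SVP as the reference, B3LYP-D3(BJ)/def2-TZVP//B3LYP-D3(BJ)/def2-SVP gives a barrier, counted from the reactant at its lowest located minimum, that is 2.1 kcal/mol higher, in electronic energy in the gas phase.

Turning to a different name, the calculation arrives at a 5.0 kcal/mol barrier above the reactant at its lowest located minimum, in electronic energy at ωB97X-D/6-311+G(d,p)//B3LYP-D3(BJ)/def2-SVP in the gas phase. The same single point assigns the step a -25.1 kcal/mol reaction energy between the reactant and the product, each at its lowest located minimum, in electronic energy at ωB97X-D/6-311+G(d,p)//B3LYP-D3(BJ)/def2-SVP in the gas phase. With B3LYP-D3(BJ)/def2-SVP as the reference, ωB97X-D/6-311+G(d,p)//B3LYP-D3(BJ)/def2-SVP gives a barrier, counted from the reactant at its lowest located minimum, that is 2.0 kcal/mol higher, in electronic energy in the gas phase.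

Under that name with another basis set stands a 5.5 kcal/mol barrier above the reactant at its lowest located minimum, in electronic energy at ωB97X-D/def2-TZVP//B3LYP-D3(BJ)/def2-SVP in the gas phase. The step then carries a -24.7 kcal/mol reaction energy between the reactant and the product, each at its lowest located minimum, in electronic energy at ωB97X-D/def2-TZVP//B3LYP-D3(BJ)/def2-SVP in the gas phase. With B3LYP-D3(BJ)/def2-SVP as the reference, ωB97X-D/def2-TZVP//B3LYP-D3(BJ)/def2-SVP gives a barrier, counted from the reactant at its lowest located minimum, that is 2.5 kcal/mol higher, in electronic energy in the gas phase.

The closing level in the series brings a 6.2 kcal/mol barrier above the reactant at its lowest located minimum, in electronic energy at ωB97M-V/def2-TZVP//B3LYP-D3(BJ)/def2-SVP in the gas phase. With it the step has a -25.7 kcal/mol reaction energy between the reactant and the product, each at its lowest located minimum, in electronic energy at ωB97M-V/def2-TZVP//B3LYP-D3(BJ)/def2-SVP in the gas phase. With B3LYP-D3(BJ)/def2-SVP as the reference, ωB97M-V/def2-TZVP//B3LYP-D3(BJ)/def2-SVP gives a barrier, counted from the reactant at its lowest located minimum, that is 3.2 kcal/mol higher, in electronic energy in the gas phase.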